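To get from left to right in `CC(C)O[CH2:2][CH2:7][O:4][CH:8]=[O:1]>>CC(C)O[CH:2]=[CH2:7].[O:4]=[CH:8][OH:1]`, the H2-O1 bond has to be made, and the H2-C2 and C7-O4 bonds have to be broken. As drawn, from left to right, this step is an ester pyrolysis (syn elimination of an acid from a carboxylic or carbonic ester). Read as a substrate, the left-hand molecule, `CC(C)O[CH2:2][CH2:7][O:4][CH:8]=[O:1]`, is a formate ester on a two-carbon chain. One end of that chain is C7, a methylene carbon that holds the ester oxygen O4. The other end is C2, a methylene carbon that holds the isopropoxy group through its ether oxygen. C2 carries two hydrogens, and H2 is the one of them that moves. The two hydrogens on C7 stay where they are. The formyl carbon C8 stands between O4 and the carbonyl oxygen O1, and its own hydrogen stays on it. The isopropyl group carries no label, and none of its bonds change. In this step H2 leaves C2 and ends up on the carbonyl oxygen O1, while C7 gives up O4. In the same step, C2-C7 rises to a double bond, O4-C8 rises to a double bond and C8-O1 drops to a single bond. At the saddle point the reacting atoms form a ring of six atoms: C2, C7, O4, C8, O1 and H2. Two molecules come out of it: `[CH2:7]=[CH:2]OC(C)C`, an isopropyl vinyl ether with the ether oxygen on C2 of the new double bond and a methylene end at C7, and `O=CO`, formic acid. Barriers from the reactant at its lowest located minimum, in electronic energy, in the gas phase, on geometries optimised at B3LYP-D3(BJ)/def2-SVP. This step's barrier is 58.1 kcal/mol at M06-2X/def2-TZVP and 55.1 kcal/mol at ωB97M-V/def2-TZVP: it moves by -3.0 kcal/mol. The class's own record, 151 steps computed alike: a median move of -2.5 kcal/mol, eight of ten from -2.8 kcal/mol to -1.5 kcal/mol: this step lies under the lower end of that span. The barrier at M06-2X/def2-TZVP with the class's median added came within 1.0 kcal/mol of the barrier at ωB97M-V/def2-TZVP in eight of ten or more of these steps: allow for as much on a next step of the class. This step's own sum, 55.6 kcal/mol, misses its barrier at ωB97M-V/def2-TZVP by 0.5 kcal/mol: within the allowance; that allowance is the span's longer side: a step can lie beyond the nearer end of the span and within the allowance; with nothing added the two barriers lie 3.0 kcal/mol apart; this step is itself among the 151 steps counted.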